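In the diene `[CH:4]1=[CH:9]C[CH:6]=[CH:5]1` a ring methylene group stands next to both diene ends, C9 and C6, and each of these two carbons bears one hydrogen. In the thiocarbonyl compound `[S:8]=[C:3]1CCCC1` the carbon C3 bears the sulfur S8 through a double bond and sits between two methylene groups of a five-membered ring. The step as drawn is `C1[CH:9]=[CH:4][CH:5]=[CH:6]1.C1CC[C:3](=[S:8])C1>>C1CC[C:3]2(C1)[C@@H:9]1C[C@@H:6]([CH:5]=[CH:4]1)[S:8]2`. The step drawn here, read from left to right, is a hetero-Diels-Alder reaction of a diene with a thiocarbonyl compound. The diene is cyclopentadiene, with double bonds C9-C4 and C5-C6 joined by the single bond C4-C5; its partner is cyclopentanethione. Two bonds form: C9-C3 joins carbon to carbon, and C6-S8 joins carbon to sulfur. C3-S8 drops to a single bond, C9-C4 and C5-C6 each drop to a single bond, and C4-C5 rises to a double bond. The product holds a new six-membered ring of C3, C9, C4, C5, C6 and S8, bridged across C9 and C6 by the diene's methylene group. C3 is now a spiro centre, bearing S8, C9 and its two ring methylene groups.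

Both barriers are electronic energies in the gas phase, counted from the separated molecules, on geometries from B3LYP-D3(BJ)/def2-SVP. The barrier of this step: 6.0 kcal/mol at B3LYP-D3(BJ)/def2-SVP; 9.8 kcal/mol at B3LYP-D3(BJ)/def2-TZVP; the move, +3.8 kcal/mol. That move has a median of +3.6 kcal/mol in its class (148 steps computed alike) and runs from +2.6 kcal/mol to +4.5 kcal/mol in eight of ten: this step lies inside that span. On a next step computed alike the B3LYP-D3(BJ)/def2-SVP barrier and the class's median together estimate the barrier that B3LYP-D3(BJ)/def2-TZVP would give, allowance 1.0 kcal/mol: in the class itself that held for eight of ten or more of the steps. Left as it stands, this step's 6.0 kcal/mol at B3LYP-D3(BJ)/def2-SVP lies 3.8 kcal/mol from its barrier at B3LYP-D3(BJ)/def2-TZVP; after the median is added the sum, 9.6 kcal/mol, stands 0.2 kcal/mol away, within the allowance. None of the 148 steps counted is this step.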